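Let us begin at the board with what the forecaster could see: the structures, the bonds that change, the level of theory, the medium and the questions asked. It could see no energy, no length and no bond order from the calculation, and neither can we yet. Here is the step as drawn: `COC(=O)[c:5]1c(=O)o[cH:3][cH:7][cH:4]1.FC(F)(F)C(F)(F)[CH:1]=[CH2:2]>>COC(=O)[C@@:5]12C(=O)O[C@@H:3]([CH:7]=[CH:4]1)[CH2:2][C@H:1]2C(F)(F)C(F)(F)F`.

The step drawn here, read from left to right, is a Diels-Alder reaction of a 2-pyrone with an alkene.

Partner A is `COC(=O)[c:5]1[cH:4][cH:7][cH:3]oc1=O`, which bears C3, C4, C5 and C7, and partner B is `[CH2:2]=[CH:1]C(F)(F)C(F)(F)F`, which bears C1 and C2.

We read the structures before anything else. The ring of partner A holds six atoms, one of them oxygen. C3 stands next to that ring oxygen, and C5 carries the ester group. On partner B, C1 carries the perfluoroethyl group and C2 is the methylene end. So C5-C1 forms between the two substituted ends, and C3-C2 forms between the other two. In the product C4-C7 rises to a double bond, while C5-C4, C7-C3 and C1-C2 each drop to a single bond.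

Now the reasoning from the structures alone. The forecaster reasoned that the lactone and the ester should leave partner A electron-poor, and that the perfluoroalkyl group should do the same to partner B. It reasoned that neither partner would donate strongly to the other, and that this should push the barrier up. It also expected the loss of entropy on bringing two molecules together to add to the free-energy barrier. The forecaster pictured C5-C1 as the bond between the two substituted ends and expected it to be the longer one at the transition state. C3-C2 should then be the shorter of the two. The forecaster concluded that the transition state would lie midway along the path.

With that on the board, we turn to the calculation. The path runs in one stage, and the saddle point on it carries a single imaginary frequency of 512i cm-1.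

In the optimised saddle point we find C5-C1 measuring 2.34 Å at the transition state. The forecast of 2.35 Å for C5-C1 came out 0.01 Å too long, which counts as a hit.

At the other pair of termini we find C3-C2 measuring 2.07 Å. The forecast of 2.15 Å for C3-C2 came out 0.08 Å too long, which counts as a hit.

For scale, the product has C5-C1 measuring 1.58 Å at the product end of the path and C3-C2 measuring 1.54 Å. We can also look at the motion across the barrier. Of the stretching of the two forming bonds in the imaginary mode, C3-C2 makes up 70%.

By bond order is meant the Wiberg bond order in the IAO basis, by charge the IAO charge, at B3LYP-D3(BJ)/def2-SVP. How far have the bonds come? The saddle point has a bond order of 0.32 for C5-C1 at the transition state and a bond order of 0.45 for C3-C2. Inside the ring of partner A we read a bond order of 1.50 for C4-C7, a bond order of 1.34 for C5-C4 and a bond order of 1.31 for C7-C3. On partner B stands a bond order of 1.45 for C1-C2. Counted over the whole path, C5-C1 has made 34% of its change in bond order, and C3-C2 has made 46% of its change in bond order. The two forming bonds have made 40% of their change in bond order on average. The same structure has a synchronicity of 0.86 at the transition state. As to where the saddle point stands on the path, the blind forecast that the transition state would be central does not hold: the saddle point is early.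

Now for the energies: barriers are counted from the complex of the two partners; unless something else is named they are given in free energy (low modes after Grimme, 1 atm), in the gas phase, at ωB97M-V/def2-TZVP//B3LYP-D3(BJ)/def2-SVP.

Let us look at the frontier orbitals of the two partners. Here the gap from the HOMO of partner A to the LUMO of partner B at B3LYP-D3(BJ)/def2-SVP, 5.9 eV, and the gap from the HOMO of partner B to the LUMO of partner A at B3LYP-D3(BJ)/def2-SVP, 6.0 eV, are about the same. What does it take to bend each partner into its shape at the saddle point? The electronic distortion energy of partner A at B3LYP-D3(BJ)/def2-SVP in the gas phase, 22.5 kcal/mol, is larger than that of partner B, 12.9 kcal/mol. The 22.5 kcal/mol of electronic energy to distort partner A, the 12.9 kcal/mol of electronic energy to distort partner B and the electronic interaction energy of -22.5 kcal/mol between them add up to the barrier of 12.9 kcal/mol in electronic energy above the separated molecules at B3LYP-D3(BJ)/def2-SVP in the gas phase.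

The computed profile ends with a -18.6 kcal/mol reaction energy in free energy (low modes after Grimme, 1 atm) between the minima at the two ends of the path at ωB97M-V/def2-TZVP//B3LYP-D3(BJ)/def2-SVP in the gas phase. On the way there, the step passes over a 28.0 kcal/mol barrier in free energy (low modes after Grimme, 1 atm) above the complex of the two partners at ωB97M-V/def2-TZVP//B3LYP-D3(BJ)/def2-SVP in the gas phase. The blind forecast of 30.0 kcal/mol for the barrier in free energy (low modes after Grimme, 1 atm) above the complex of the two partners at ωB97M-V/def2-TZVP//B3LYP-D3(BJ)/def2-SVP in the gas phase came out 2.0 kcal/mol too high, which counts as a hit.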